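Which of four rival paths to a six-membered ring has the lowest barrier?

The diene is `FC(F)(F)/[CH:7]=[CH:6]/[CH:4]=[CH2:8]`, a chain of four carbons with the trifluoromethyl group on C7 and a methylene end at C8. The dienophile is `C/[CH:5]=[CH:1]/C=O`, with the methyl group on C5 and the formyl group on C1.

How can these two meet? The diene ends, C7 and C8, can each bond to either carbon of the dienophile, and two pairings close the ring. In the ortho pairing C8-C5 and C7-C1 form, as in `FC(F)(F)/[CH:7]=[CH:6]/[CH:4]=[CH2:8].C/[CH:5]=[CH:1]/C=O>>C[C@@H:5]1[CH2:8][CH:4]=[CH:6][C@@H:7](C(F)(F)F)[C@H:1]1C=O`. In the meta pairing C8-C1 and C7-C5 form. Either way C4-C6 gains double-bond character, while C8-C4, C6-C7 and C1-C5 each drop to a single bond.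

What else separates the paths? Each pairing goes by two names, endo and exo, with the formyl group as the reference group. In endo it points towards the diene's two inner carbons, in exo away from them. That gives four paths from one pair of molecules: endo ortho, endo meta, exo meta and exo ortho.

How far have the new bonds come at each transition state? By bond order is meant the Wiberg bond order in the IAO basis, at B3LYP-D3(BJ)/def2-SVP. Take the ortho pairing in its endo form. C8-C5 at the transition state of the endo ortho path, 2.06 Å, is shorter than C7-C1, 2.47 Å, and on average the two forming bonds stand at 36% of their change in bond order at the transition state of the endo ortho path. The endo form of the meta pairing comes next. C7-C5 at the transition state of the endo meta path, 2.17 Å, is shorter than C8-C1, 2.36 Å, and on average the two forming bonds stand at 36% of their change in bond order at the transition state of the endo meta path. The exo form of that pairing has its own saddle point. C8-C1 at the transition state of the exo meta path, 2.39 Å, is longer than C7-C5, 2.13 Å, and on average the two forming bonds stand at 36% of their change in bond order at the transition state of the exo meta path. Back at the ortho pairing, the exo form remains. C7-C1 at the transition state of the exo ortho path, 2.45 Å, is longer than C8-C5, 2.07 Å, and on average the two forming bonds stand at 36% of their change in bond order at the transition state of the exo ortho path.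

How high is each barrier? Unless something else is named, an energy here is an electronic energy at ωB97M-V/def2-TZVP on geometries from B3LYP-D3(BJ)/def2-SVP in the gas phase and a barrier is counted from the separated molecules. In rising order of the barrier in electronic energy above the separated molecules at ωB97M-V/def2-TZVP//B3LYP-D3(BJ)/def2-SVP in the gas phase: the endo ortho path, 18.7 kcal/mol, and the exo meta path, 19.4 kcal/mol, and the exo ortho path, 19.5 kcal/mol, about the same; the endo meta path, 20.8 kcal/mol. Two of these paths make different bonds and go by different names, endo ortho and exo meta. The barrier in electronic energy above the separated molecules at ωB97M-V/def2-TZVP//B3LYP-D3(BJ)/def2-SVP in the gas phase of the endo ortho path and that of the exo meta path lie 0.7 kcal/mol apart, which counts as about the same. Can one of this pair be named alone? The endo ortho path and the exo meta path lie too close to name a winner.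

What sets the transition states apart? In the ortho pair, which of the two new bonds has come further? At the transition state of the endo ortho path, C8-C5 is further along than C7-C1, and C8-C5 is further along than C7-C1 at the transition state of the exo ortho path. How evenly do the two bonds form? The ortho pair shows a synchronicity of 0.69 at the transition state of the endo ortho path and a synchronicity of 0.76 at the transition state of the exo ortho path. The meta pair shows a synchronicity of 0.81 at the transition state of the endo meta path and a synchronicity of 0.83 at the transition state of the exo meta path. Where do the saddle points stand on the way to the products? The transition state is early in all four paths.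

Now the six-membered rings themselves, each carrying its formyl, methyl and trifluoromethyl groups. In rising order of the reaction energy in electronic energy between the separate, relaxed molecules of the two sides at ωB97M-V/def2-TZVP//B3LYP-D3(BJ)/def2-SVP in the gas phase: the exo meta path, -43.0 kcal/mol, and the exo ortho path, -43.0 kcal/mol, about the same; the endo meta path, -41.8 kcal/mol, and the endo ortho path, -41.0 kcal/mol, about the same.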